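The bonds to make and to change can be read straight off the labels in `Fc1ccccc1[C:3]#[N+:2][S-:5].CS[CH:6]=[CH2:1]>>CS[C@H:6]1[S:5][N:2]=[C:3](c2ccccc2F)[CH2:1]1`. The step drawn here, read from left to right, is a 1,3-dipolar cycloaddition of a nitrile sulfide to an alkene. Two bonds form, C3-C1 and S5-C6, and no bond breaks outright. C3-N2 is drawn as a triple bond on the left and as a double bond on the right, and C1-C6 drops to a single bond.

The first partner, `Fc1ccccc1[C:3]#[N+:2][S-:5]`, is a chain of three atoms: C3, N2 and S5. As drawn, N2 carries the formal plus charge and S5 the formal minus charge. C3 bears a phenyl ring with one fluorine on the carbon next to the point of attachment, and no bond of that ring changes. The second partner, `[CH2:1]=[CH:6]SC`, is methyl vinyl sulfide. C1 is the bare end of its alkene, a methylene carbon with two hydrogens. C6 carries one hydrogen and the methylthio group, whose sulfur is a separate atom from S5 and has no label here.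

The pairing as drawn is end to end: C3, with its aryl group, goes to the bare C1, and S5 goes to C6, the carbon with the methylthio group. The product, `CS[C@@H:6]1[CH2:1][C:3](c2ccccc2F)=[N:2][S:5]1`, has a new five-membered ring made of S5, N2, C3, C1 and C6, and it carries no formal charges. C6 now bears two sulfurs, S5 in the ring and the methylthio sulfur outside it, and it is a stereocentre, drawn as one configuration.

Both barriers are electronic energies in the gas phase, counted from the separated molecules, on geometries from B3LYP-D3(BJ)/def2-SVP. From B3LYP-D3(BJ)/def2-SVP to ωB97M-V/def2-TZVP this step's barrier goes from 4.5 kcal/mol to 10.8 kcal/mol: by +6.3 kcal/mol. Of its class 462 steps are computed alike: for them that move has a median of +5.1 kcal/mol, and eight of ten lie between +4.1 kcal/mol and +6.2 kcal/mol: this step lies over the upper end of that span. Add the class's median to a barrier at B3LYP-D3(BJ)/def2-SVP: in eight of ten or more of these steps the sum lay within 1.1 kcal/mol of the barrier at ωB97M-V/def2-TZVP; on a next step of the class allow for as much. This step's own sum, 9.6 kcal/mol, misses its barrier at ωB97M-V/def2-TZVP by 1.2 kcal/mol: more than the allowance; with nothing added the two barriers lie 6.3 kcal/mol apart; this step is itself among the 462 steps counted.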